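`c1ccc([C:13]2=[CH:8][CH2:6][CH2:3][CH:7]=[CH:12]2)nc1.Cl[C:5]#[CH:11]`

Two bonds have to be made, H6-C11 and H3-C5, and two have to be broken, H6-C6 and C3-H3, in the reaction `c1ccc([C:13]2=[CH:8][CH2:6][CH2:3][CH:7]=[CH:12]2)nc1.Cl[C:5]#[CH:11]>>c1ccc(-[c:13]2[cH:12][cH:7][cH:3][cH:6][cH:8]2)nc1.Cl[CH:5]=[CH2:11]`. As drawn, from left to right, this step is a transfer of two hydrogens from a cyclohexadiene to an alkyne, drawn as one step. C6 and C3 are neighbours in the ring of `[CH:7]1=[CH:12][C:13](c2ccccn2)=[CH:8][CH2:6][CH2:3]1`, and each carries one of the hydrogens that move: H6 stands on C6, H3 on C3. The same ring holds two drawn double bonds, C13-C8 and C7-C12, and C13 carries the pyridine ring. In `[CH:11]#[C:5]Cl` the triple bond C11-C5 joins a carbon with a hydrogen, C11, to a carbon with a chlorine, C5. H6 has to arrive on C11 and H3 on C5, and the drawn product `C=CCl` has a double bond there. The other product, `[cH:3]1[cH:7][cH:12][c:13](-c2ccccn2)[cH:8][cH:6]1`, has a benzene ring in place of the starting ring, with the pyridine ring still on C13. Both hydrogens pass from one molecule to the other in the same step as drawn.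

The path runs in one stage. The bond orders are of Wiberg's kind, in the IAO basis. For the energies, unless something else is named, barriers are counted from the complex of the two partners and given in electronic energy, in the gas phase, at B3LYP-D3(BJ)/def2-SVP. The atoms to look at are H6 and H3, with their bonds to C6 and C3 and their distances to C11 and C5. At 4% of the stretch of the path in which the bonds change, the electronic energy at B3LYP-D3(BJ)/def2-SVP in the gas phase is 17.5 kcal/mol above the complex of the two partners, with H6-C11 at 1.90 Å (bond order 0.06), H3-C5 at 1.97 Å (0.05), H6-C6 at 1.10 Å (0.87), C3-H3 at 1.10 Å (0.89). How high is the barrier on this path? The calculation gives a 28.5 kcal/mol barrier in electronic energy above the complex of the two partners at B3LYP-D3(BJ)/def2-SVP in the gas phase, beside a 37.8 kcal/mol barrier in electronic energy above the complex of the two partners at ωB97M-V/def2-TZVP//B3LYP-D3(BJ)/def2-SVP in the gas phase. Where along the path does the transition state lie? 45% of the stretch of the path in which the bonds change lies before the transition state. Judged by how far the bond changes have come at the transition state, 31% on average (under 40% early, over 60% late), the transition state is early; the per cent of the stretch says where it lies on the way, which is another measure.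

Do the bonds change together or one after the other? Along the path H6-C11 and H3-C5 change together, and along the path H6-C6 and C3-H3 change together. How do the two bonds of H6 stand to each other at the transition state? H6-C6 and H6-C11 are about equally far along at the transition state. And the two bonds of H3? C3-H3 and H3-C5 are about equally far along at the transition state. How far along the stretch does each of the four bonds reach the middle of its change? H6-C11 has made half of its change by 53% of the stretch of the path in which the bonds change, and H6-C6 has made half of its change by 53% of that stretch. H3-C5 has made half of its change by 54% of that stretch, and C3-H3 has made half of its change by 54% of that stretch. How long are H6-C11 and H3-C5 towards the close of the stretch, and how long are H6-C6 and C3-H3? At 99% of the stretch of the path in which the bonds change, the electronic energy at B3LYP-D3(BJ)/def2-SVP in the gas phase is 31.5 kcal/mol below the complex of the two partners, with H6-C11 at 1.09 Å (bond order 0.90), H3-C5 at 1.07 Å (0.87), H6-C6 at 1.96 Å (0.04), C3-H3 at 1.75 Å (0.07). At 99% of that stretch the path is not yet at its end: the energy there lies 29.4 kcal/mol above the minimum at the product end of the path. The step as a whole has a reaction energy that comes to -60.9 kcal/mol in electronic energy between the minima at the two ends of the path at B3LYP-D3(BJ)/def2-SVP in the gas phase.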